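`CN(C)C(=O)[CH2:5][CH2:8][S@@:9](C)=[O:7]>>CN(C)C(=O)[CH:5]=[CH2:8].C[S:9][OH:7]`

`C[S@@:9](=[O:7])[CH2:8][CH2:5]C=O>>C[S:9][OH:7].O=C[CH:5]=[CH2:8]`

Taken from left to right as drawn, each of the two reactions is a sulfoxide syn elimination.

The single change between the two structures is the group on C5: a dimethylcarbamoyl group in the dimethylcarbamoyl member, a formyl group in the formyl member. Both groups are bonded to C5 through a carbonyl carbon, which bears a dimethylamino group in the dimethylcarbamoyl member and a hydrogen in the formyl member. The left-hand side of each reaction holds one molecule, a sulfoxide: C5 bears H5, C5 is bonded to the methylene carbon C8, C8 is bonded to S9, and S9 bears a methyl group and O7. The right-hand side holds two molecules. One is an alkene built on C5 and C8, with C8 as its methylene end. The other, identical in both members, has the methyl group on S9, with S9 bonded to O7 and O7 bonded to the former H5. H5-O7 is a new bond. H5-C5 is lost, and C8-S9 is lost. C5-C8 rises to a double bond. The sulfur-oxygen bond is drawn double on the left-hand side and single on the right-hand side. The changed group stands on C5 on both sides, directly on an atom whose bonds change; on the right-hand side that atom is one end of the double bond.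

The same structures, those optimised at B3LYP-D3(BJ)/def2-SVP, are used at both levels; right-hand side less left-hand side, taken between the separate, relaxed molecules of the two sides: that is either member's reaction energy; a difference of 1.0 kcal/mol or less is too close to call; above that, the lower reaction energy is the more negative or less positive one; the reaction energies compared are electronic ones, for the gas phase.

For the reaction energy at B3LYP-D3(BJ)/def2-SVP the calculation returns 16.4 kcal/mol for the dimethylcarbamoyl member and 11.4 kcal/mol for the formyl member: a difference of 5.0 kcal/mol, and the formyl member lies lower.

The dimethylcarbamoyl member's reaction energy at ωB97M-V/def2-TZVP amounts to 22.4 kcal/mol, the formyl member's to 17.4 kcal/mol: a difference of 5.0 kcal/mol, and the formyl member lies lower.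

The difference, the formyl member's reaction energy less the dimethylcarbamoyl member's, is itself a reaction energy: that of a formal exchange, the formyl member's reaction run forwards and the dimethylcarbamoyl member's run backwards.

On going from B3LYP-D3(BJ)/def2-SVP to ωB97M-V/def2-TZVP the reaction energy of the dimethylcarbamoyl member shifts by +6.0 kcal/mol, the one of the formyl member by +6.0 kcal/mol; the difference is -5.0 kcal/mol both times: unchanged to the tenth.

The count for this class covers 79 pairs built from 74 reactions: a reaction energy shifts by 6.1 kcal/mol in the median, a difference by 1.0 kcal/mol (sizes only); eight in ten differences change by 1.6 kcal/mol at most; of 46 pairs with a lower member at B3LYP-D3(BJ)/def2-SVP, that member is still the lower at ωB97M-V/def2-TZVP in 36, the other one in none, and the call is too close in 10; this pair is one of the pairs counted for the class.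

On a further pair from this class, the difference at ωB97M-V/def2-TZVP can be put equal to the one at B3LYP-D3(BJ)/def2-SVP, a rule that is off by 1.6 kcal/mol or less eight times out of ten; the ranking is kept in 36 of 46 ranked pairs; one reaction energy alone shifts by 6.1 kcal/mol in the median, at least double the 1.0 kcal/mol of a difference; the accuracy of either level is not what these counts test.

In this pair the difference is the same to the tenth at both settings, within the rule's 1.6 kcal/mol; the ranking is the same both times: the formyl member lies lower at B3LYP-D3(BJ)/def2-SVP and at ωB97M-V/def2-TZVP.

How often such an estimate holds was counted on some computed cases of the class; for further cases it may hold less often.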